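`[H]/N=[C:2](\[N:3]=[C:5](C)C)[O:7]C`

Look at the ring before anything else. At the transition state the reacting atoms form a ring of four atoms: C2, N3, C5 and O7. Here is the reactant with its labels, `[H]/N=[C:2](\[N:3]=[C:5](C)C)[O:7]C`, and here the product, `C[O:7][C:5](C)(C)[N:3]=[C:2]=N`.

What can you read off the drawings? In the reactant, O7 is the oxygen of a methoxy group and it is bonded to C2. C2 also carries an imine nitrogen with a hydrogen on it, and it is joined to N3. N3 is in turn joined to C5, the carbon that bears two methyl groups. In the product the methoxy group stands on C5. So the methoxy group moves across N3, from one carbon neighbour of that nitrogen to the other.

Which bonds does that take? C5-O7 forms. C2-O7 breaks. In the drawings, C5-N3 drops to a single bond, and C2-N3 rises to a double bond. The whole change reads `[H]/N=[C:2](\[N:3]=[C:5](C)C)[O:7]C>>C[O:7][C:5](C)(C)[N:3]=[C:2]=N`.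

Now the open questions. Where on the way from reactant to product does the transition state lie? How high is it? And how do the two bonds to O7 stand at that place?

You need two conventions before any number comes in. On the energies, the level is B3LYP-D3(BJ)/def2-SVP in the gas phase and the energies are given in electronic energy, unless something else is named; a barrier is counted from the minimum at the reactant end of the path. On the bonds, bond orders are Wiberg bond orders in the IAO basis.

Does the path have a resting place in between? In the calculation, the path runs in one stage.

Go to the top of the path now and keep your eye on O7, which has one carbon on each side of it. What does each of the two contacts look like there? 60% into the stretch of the path in which the bonds change, the electronic energy at B3LYP-D3(BJ)/def2-SVP in the gas phase stands at 49.8 kcal/mol above the minimum at the reactant end of the path; C5-O7 is 1.76 Å long (bond order 0.53), C2-O7 is 1.56 Å long (0.69). Is that the saddle point itself? Yes: the transition state lies at 60% of the stretch of the path in which the bonds change. And how is its position to be called? Judged by how far the bond changes have come, the transition state is central.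

How high is the climb, then? The path's own answer is a 49.8 kcal/mol barrier in electronic energy above the minimum at the reactant end of the path at B3LYP-D3(BJ)/def2-SVP in the gas phase. Does a second level on the same geometries tell you something else? It yields a 49.4 kcal/mol barrier in electronic energy above the minimum at the reactant end of the path at ωB97M-V/def2-TZVP//B3LYP-D3(BJ)/def2-SVP in the gas phase.

You may also ask where each bond to O7 passes the midpoint of its own change. For the forming bond, C5-O7 reaches half of its change at 57% of the stretch of the path in which the bonds change. For the breaking bond, C2-O7 reaches half of its change at 70% of that stretch.

What remains is the product end. Look once again at O7 and its two carbons, and at the energy that goes with them. 99% into the stretch of the path in which the bonds change, the electronic energy at B3LYP-D3(BJ)/def2-SVP in the gas phase stands at 29.7 kcal/mol above the minimum at the reactant end of the path; C5-O7 is 1.46 Å long (bond order 0.89), C2-O7 is 2.13 Å long (0.07).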